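Drawn structures: `c12c(nc(C(NO[CH2:9]CCCCC(NO)=O)=O)cn2)cccc1.c12C(=O)[N:2]([O:7])C(c2cccc1)=O>>O(NC(=O)c1nc2c(cccc2)nc1)[CH:9]CCCCC(NO)=O.c1c2c(ccc1)C(=O)[N:2]([OH:7])C2=O`. The substrate is a long chain. C9 is its methylene carbon bonded to an oxygen, and that oxygen is bonded to an amide nitrogen. H9 sits on C9. The phthalimide oxyl carries O7 on the ring nitrogen N2, in a five-membered ring with two carbonyl groups and a fused benzene ring. Across the arrow, C9-H9 breaks and H9-O7 forms, which leaves a carbon radical at C9 and puts H9 on O7.

In kind, the step is a hydrogen atom transfer to the phthalimide N-oxyl radical.

The forecaster had the drawings, the changing bonds, the method and what was asked, but no number. The forecaster reasoned that the electrophilic oxyl oxygen O7 would take H9 from C9. It argued that the lone pair on the neighbouring oxygen would stabilise the developing carbon radical. It also thought that this lone pair would give C9-H9 some hydridic character, and that polar effects would then suit the electron-poor O7. It judged that the acyl-bearing nitrogen on that oxygen would weaken the donation, so the activation should be only moderate. The binding of the two partners should add to the height. Loss of the stretching zero-point energy should take some off it, and the entropy term should be slightly unfavourable. The forecaster inferred one figure for the free energy barrier from these terms. For the geometry, the forecaster reasoned that the hydrogen should sit closer to O7 than in a symmetric structure. It argued that each stretch should be judged against that bond's normal length.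

Now the calculation. Gas-phase free energy (low modes after Grimme, at 298 K and 1 atm) is meant, counted from the two partners' complex. Both energies and geometries rest on a neural network potential, OrbMol v2. The potential approximates ωB97M-V with def2-TZVPD. A small network taught on like steps at the potential's target DFT level adjusted the electronic energies and left the geometries unchanged.

For the overall step the computation gives an energy of reaction of 13.4 kcal/mol between the two end minima, where the products remain together as one complex. The step comes with a barrier of 21.9 kcal/mol. The blind guess of 14.0 kcal/mol for the barrier turned out 7.9 kcal/mol too low. The barrier counts from a single arrangement and conformer of the partners, and a lower one is not ruled out.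

On to the geometry. The oxyl's own bond shows N2-O7 at 1.25 Å at the path's start, N2-O7 measuring 1.33 Å in the transition structure and N2-O7 measuring 1.36 Å at the product end. The C9-H9 bond comes next. The substrate carries a C9-H9 distance of 1.09 Å at the path's start, against C9-H9 measuring 1.31 Å at the saddle point. The forecast of 1.31 Å for C9-H9 came out right to the printed digit. On the oxygen side, the calculated structures give H9-O7 at 1.23 Å in the transition state, against H9-O7 measuring 0.98 Å at the path's end. The blind forecast of 1.20 Å for H9-O7 in the transition state turned out 0.03 Å too short. The thermal terms come from the potential without the correction.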